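`CCCC[S:8]C.C[CH:9](C)[Br:3]`

I read the drawing before anything else. S8 in `CCCC[S:8]C` carries a butyl chain and a methyl group. C9 in `C[CH:9](C)[Br:3]` carries two methyl groups, one hydrogen and Br3. The step as drawn is `CCCC[S:8]C.C[CH:9](C)[Br:3]>>CCCC[S@+:8](C)[CH:9](C)C.[Br-:3]`. S8-C9 forms and C9-Br3 breaks. As drawn, from left to right, this step is a bimolecular alkylation of a sulfide by an alkyl halide to a sulfonium salt.

What would one expect from these structures alone? The forecaster judged the neutral sulfur to be a competent but not strong nucleophile. The two methyl groups on C9 and the two chains on S8 should push the barrier up. Charge separation along the path should cost energy as well, even in a polar medium. The forecaster concluded that the barrier would stand above that of a simple methyl transfer. The forecaster reasoned that Br3 would move out from C9 while S8 stays distant. The two methyl groups should make the growing positive charge at C9 tolerable. So C9-Br3 would change earlier than S8-C9. The forecaster argued that neutral partners giving separated charges would shift the transition state toward the product side. It concluded that the transition state would be late. The two bond changes should stay coupled, so the path should run in one stage through one transition state.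

I turn to the calculation. Energies are given in electronic energy at B3LYP-D3(BJ)/ma-def2-SVP (with p functions on hydrogen) in a conductor-like polarizable continuum model of acetonitrile, unless something else is named, and a barrier is counted from the complex of the two partners; the geometries were optimised in that medium too. By bond order is meant the Wiberg bond order in the IAO basis. S8-C9 and C9-Br3 are the two bonds I watch. At 2% of the stretch of the path in which the bonds change the electronic energy at B3LYP-D3(BJ)/ma-def2-SVP (with p functions on hydrogen) in a conductor-like polarizable continuum model of acetonitrile is 5.2 kcal/mol above the complex of the two partners, with S8-C9 at 3.18 Å (bond order 0.02), C9-Br3 at 2.19 Å (0.82).

Where does the transition state lie? The transition state comes at 46% of the stretch of the path in which the bonds change. The blind forecast that the transition state would be late does not hold: judged by how far the bond changes have come at the transition state, 45% on average (under 40% early, over 60% late), the transition state is central; the per cent of the stretch says where it lies on the way, which is another measure.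

How far along is each bond there? C9-Br3 is further along than S8-C9 at the transition state. And where is each bond half changed? C9-Br3 is half changed at 39% of the stretch of the path in which the bonds change, and S8-C9 is half changed at 61% of that stretch. Now the sequence. The blind forecast that C9-Br3 would change before S8-C9 along the path has the numbers leaning in its favour: they put C9-Br3 ahead, though not by enough on every measure for a firm call.

How high is the barrier? Computed, the climb comes out as a 21.4 kcal/mol barrier in electronic energy above the complex of the two partners at ωB97M-V/def2-TZVP//B3LYP-D3(BJ)/ma-def2-SVP (with p functions on hydrogen) in a conductor-like polarizable continuum model of acetonitrile. The path's own figure is a 15.1 kcal/mol barrier in electronic energy above the complex of the two partners at B3LYP-D3(BJ)/ma-def2-SVP (with p functions on hydrogen) in a conductor-like polarizable continuum model of acetonitrile. The blind forecast of 25.0 kcal/mol for the barrier in electronic energy above the complex of the two partners at B3LYP-D3(BJ)/ma-def2-SVP (with p functions on hydrogen) in a conductor-like polarizable continuum model of acetonitrile lies 9.9 kcal/mol over the calculated value. The blind forecast that the path would run in one stage holds: the path runs in one stage.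

Back to S8-C9 and C9-Br3. At 99% of the stretch of the path in which the bonds change the electronic energy at B3LYP-D3(BJ)/ma-def2-SVP (with p functions on hydrogen) in a conductor-like polarizable continuum model of acetonitrile is 0.9 kcal/mol below the complex of the two partners, with S8-C9 at 2.04 Å (bond order 0.83), C9-Br3 at 3.20 Å (0.03). The point at 99% of that stretch is not the path's end: its energy stands 9.6 kcal/mol above the minimum at the product end of the path. The calculation gives a reaction energy of -10.5 kcal/mol in electronic energy between the minima at the two ends of the path at B3LYP-D3(BJ)/ma-def2-SVP (with p functions on hydrogen) in a conductor-like polarizable continuum model of acetonitrile.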